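The ethoxy member: `Clc1ccc([C:2]#[N+:6][S-:5])cc1.CCO[C:1]#[CH:3]>>CCO[c:1]1[c:2](-c2ccc(Cl)cc2)[n:6][s:5][cH:3]1`
The methyl member: `Clc1ccc([C:2]#[N+:6][S-:5])cc1.C[C:1]#[CH:3]>>C[c:1]1[c:2](-c2ccc(Cl)cc2)[n:6][s:5][cH:3]1`

The two reactions drawn here belong to one class: read from left to right, each is a 1,3-dipolar cycloaddition of a nitrile sulfide to an alkyne.

Both reactions start from one and the same nitrile sulfide, and in both the alkyne partner has a terminal carbon, C3, that carries a hydrogen. In the nitrile sulfide, C2 bears a benzene ring with a chlorine para to C2 and is joined by a triple bond to N6. N6 carries a positive formal charge and is bonded to S5, which carries a negative formal charge. The alkyne of the ethoxy member is ethoxyacetylene; that of the methyl member is propyne. In each reaction two bonds form, C2-C1 and S5-C3, and no bond is drawn as breaking. C2-N6 and C1-C3, each drawn as a triple bond in its reactant, end as bonds of the new ring. The one group that is changed stands on C1: an ethoxy group, bonded through its oxygen, in the ethoxy member, and a methyl group in the methyl member. C1 is one of the two atoms of the new bond C2-C1, and the varied group therefore sits directly on a reacting atom. Each product is an isothiazole, a five-membered ring of C1, C2, N6, S5 and C3 with no formal charges. Its C2 carries the chlorophenyl ring, its C3 the hydrogen, and its C1 the varied group.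

The barriers are given at B3LYP-D3(BJ)/def2-SVP, in the gas phase, all of them; for either member a barrier is the height above the separated molecules; at 1.0 kcal/mol or less a gap counts as too close to call; both kinds of energy rest on the geometries computed at B3LYP-D3(BJ)/def2-SVP, and the harmonic frequencies are computed there too; for the free energies every molecule counts as an ideal gas at 1 atm and 298.15 K; the free energy, unlike the electronic energy, counts that two separate molecules give up free motion to reach one saddle point.

The ethoxy member comes to a barrier of 8.0 kcal/mol in electronic energy, the methyl member to one of 9.9 kcal/mol; between the two lies a gap of 1.9 kcal/mol, the ethoxy member being the lower.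

In free energy one finds a barrier of 20.1 kcal/mol for the ethoxy member and of 21.2 kcal/mol for the methyl member; between the two lies a gap of 1.1 kcal/mol, the ethoxy member being the lower.

The change from electronic energy to free energy moves the ethoxy member's barrier by +12.1 kcal/mol and the methyl member's by +11.3 kcal/mol; the gap, the methyl member's barrier less the ethoxy member's, goes from +1.9 kcal/mol to +1.1 kcal/mol: a move of 0.8 kcal/mol.

With 343 pairs of 273 reactions of this class counted, a gap moves by 0.4 kcal/mol in the median where a barrier moves by 11.8 kcal/mol (sizes alone), and by 1.0 kcal/mol or less in eight pairs of ten; of the 116 pairs whose gap is called in electronic energy, the order in free energy is the same in 84, the reverse in none and too close to call in 32; the count takes in this pair too.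

When a further pair of the class is taken up, take the gap in electronic energy as the estimate of the gap in free energy, usually to within 1.0 kcal/mol; a single barrier is another matter: its median move, 11.8 kcal/mol, is at least twice the gap's, 0.4 kcal/mol; how true the harmonic treatment is lies outside these numbers.

The gap of this pair moves by 0.8 kcal/mol, which lies within the 1.0 kcal/mol that covers eight cases of ten; the ethoxy member has the lower barrier in electronic energy and in free energy alike: the order holds.

How often such an estimate holds was counted on some computed cases of the class; for further cases it may hold less often.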